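What happens to the atoms in this step, and how high is its barrier?

Start with the groups on and next to the reacting atoms in the drawing: `C[Si](C)(C)[c:3]1[cH:5][cH:2]c(=O)o[cH:9]1.[CH:6]#[CH:1]>>C[Si](C)(C)[C:3]1=[CH:5][C@@H:2]2C(=O)O[C@H:9]1[CH:1]=[CH:6]2`. As drawn, from left to right, this step is a Diels-Alder reaction of a 2-pyrone with an alkyne. The pyrone `C[Si](C)(C)[c:3]1[cH:5][cH:2]c(=O)o[cH:9]1` is a six-membered ring. Its reacting atoms, C2 and C9, each carry one hydrogen. C2 is bonded to the carbonyl carbon of the ring, and C9 is bonded to the ring oxygen. C3, bonded to C9, bears the trimethylsilyl group, and C5, with one hydrogen, links C3 to C2. The partner `[CH:6]#[CH:1]` is acetylene, with one hydrogen on each of C6 and C1. Two bonds form: C2-C6 and C9-C1. C2-C5 and C3-C9 each drop to a single bond, and C5-C3 rises to a double bond. C6-C1, a triple bond in acetylene, is a double bond in the product. In the product `C[Si](C)(C)[C:3]1=[CH:5][C@H:2]2[CH:6]=[CH:1][C@@H:9]1OC2=O`, C2 and C9 are bridgeheads joined by three bridges of two atoms each: C5 and C3, C6 and C1, and the carbonyl carbon and the oxygen.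

Barriers are told in electronic energy, at B3LYP-D3(BJ)/def2-SVP; the geometries are those optimised in the gas phase, and a solvent model enters by single-point energies on them; barriers are heights above the separated molecules. This step's barrier is 18.8 kcal/mol in the gas phase and 19.3 kcal/mol in a conductor-like polarizable continuum model of toluene: the change of medium shifts the barrier by +0.5 kcal/mol. Across the 389 steps counted in this class, a median shift of +0.7 kcal/mol is found, and a span of +0.3 kcal/mol to +1.2 kcal/mol for eight of ten; this step, itself counted, lies within that span. If a further step of this class is in question, the class's rule gives that step's barrier in the conductor-like model of toluene as the one in the gas phase plus 0.7 kcal/mol, the margin being 0.5 kcal/mol (so far does the span reach from its median); the margin tells how well the one medium's barrier can stand in for the other's, nothing on the continuum model's accuracy; at 0.5 kcal/mol the margin is over half of the median's 0.7 kcal/mol: the rule says which way the barrier shifts rather than how far. This step's barrier by the rule is 18.8 kcal/mol plus 0.7 kcal/mol, which is 19.5 kcal/mol, while the conductor-like model of toluene gives 19.3 kcal/mol, so that 0.2 kcal/mol lies between the two, inside the margin; with nothing added the gap would be 0.5 kcal/mol.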